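What does it cost an aryl radical to close a ring onto the terminal carbon of its own allyl ether? The step as drawn is `c1(OC[CH:6]=[CH2:9])c([C@@]2(O)C(=O)Nc3cc(C(F)(F)F)ccc23)cc(c[c:8]1)N1CCN(C)CC1>>C1N(C)CCN(C1)c1c[c:8]2[CH2:9][CH:6]COc2c([C@@]2(O)C(=O)Nc3c2ccc(c3)C(F)(F)F)c1`. In kind, the step is a closure of a six-membered ring by an aryl radical onto an allyl group.

In the reactant, C8 is the aryl radical centre, next to the ring carbon that bears the allyloxy oxygen. C6 and C9 are the two alkene carbons of that allyl group, with C9 the terminal methylene. Between the two drawings, C9-C8 forms and C9-C6 becomes a single bond, and the unpaired electron appears on C6. The product holds a new ring containing the ether oxygen.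

Which groups stand nearby? The other ring neighbour of C8 carries a hydrogen. Two ring bonds from C8 lie the carbon carrying the methylpiperazine nitrogen and the carbon carrying the hydroxylated lactam centre.

The drawings leave questions open. How long is the forming bond at the transition state? How much has the alkene bond stretched there? The saddle point shows C9-C8 measuring 2.33 Å in the transition state and C9-C6 measuring 1.34 Å in the transition structure. The reactant has C9-C6 at 1.32 Å at the start of the path. The product has C9-C8 measuring 1.51 Å at the path's product end and C9-C6 measuring 1.48 Å in the path's last minimum.

How large is the barrier, and where does the step end? For the energies, barriers start from the reactant-side minimum, as gas-phase free energy (low modes treated after Grimme, 298 K, 1 atm). The source of geometries and energies is OrbMol v2 (a neural network potential). The ring closure has an 8.1 kcal/mol barrier. The step comes with a -35.7 kcal/mol reaction energy, from one end of the path to the other. The barrier is that of a single initial conformer. The potential imitates ωB97M-V with def2-TZVPD.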